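`N[CH:1]([CH:5]=[CH2:8])[CH2:2][NH2:6]`

Six atoms make up the ring in which everything happens at the saddle point: H6, N6, C2, C1, C5 and C8. The starting material is `C=CC(N)CN`, drawn with labels as `N[CH:1]([CH:5]=[CH2:8])[CH2:2][NH2:6]`. C1 carries an amino group, a vinyl group made of C5 and C8, and the methylene C2, which in turn bears the second amino nitrogen, N6. H6 is one of the hydrogens on N6.

Reading round the ring, the changes are these. H6-N6 breaks and C8-H6 forms, which turns the terminal methylene C8 into a methyl group. C1-C2 breaks, and the molecule falls into two parts. C2-N6 rises to a double bond, giving the imine `C=N`. C1-C5 rises to a double bond while C8-C5 drops to a single bond, giving `C/C=C\N`. The whole event is `N[CH:1]([CH:5]=[CH2:8])[CH2:2][NH2:6]>>[NH:6]=[CH2:2].N/[CH:1]=[CH:5]\[CH3:8]`.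

A carbon-carbon bond and a nitrogen-hydrogen bond are given up, and a carbon-hydrogen bond comes back along with a reshuffling of the double bonds. How high is the barrier for that, and how does the number move when the same structures are handed to another level? A word on conventions comes in here: unless something else is named, an energy here is an electronic energy at B3LYP-D3(BJ)/def2-SVP in the gas phase, and a barrier is counted from the minimum at the reactant end of the path.

The geometry's own level is the place to begin, and there the climb to the saddle point comes out as a 42.9 kcal/mol barrier in electronic energy above the minimum at the reactant end of the path at B3LYP-D3(BJ)/def2-SVP in the gas phase. The two fragments lie at a 9.3 kcal/mol reaction energy in electronic energy between the minima at the two ends of the path at B3LYP-D3(BJ)/def2-SVP in the gas phase.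

What happens with the neighbouring level of the same basis set? In the calculation, going from B3LYP-D3(BJ)/def2-SVP to B3LYP/def2-SVP//B3LYP-D3(BJ)/def2-SVP, in electronic energy in the gas phase, raises the barrier, counted from the minimum at the reactant end of the path, by 1.1 kcal/mol. That leaves a 44.0 kcal/mol barrier in electronic energy above the minimum at the reactant end of the path at B3LYP/def2-SVP//B3LYP-D3(BJ)/def2-SVP in the gas phase, and the step ends at a 7.1 kcal/mol reaction energy in electronic energy between the minima at the two ends of the path at B3LYP/def2-SVP//B3LYP-D3(BJ)/def2-SVP in the gas phase.

Two levels remain, and they share a basis set with each other. For one of them, going from B3LYP-D3(BJ)/def2-SVP to M06-2X/def2-TZVP//B3LYP-D3(BJ)/def2-SVP, in electronic energy in the gas phase, raises the barrier, counted from the minimum at the reactant end of the path, by 8.3 kcal/mol. A reader quoting this level has a 51.3 kcal/mol barrier in electronic energy above the minimum at the reactant end of the path at M06-2X/def2-TZVP//B3LYP-D3(BJ)/def2-SVP in the gas phase, beside a 13.1 kcal/mol reaction energy in electronic energy between the minima at the two ends of the path at M06-2X/def2-TZVP//B3LYP-D3(BJ)/def2-SVP in the gas phase.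

Then the remaining level. Here going from B3LYP-D3(BJ)/def2-SVP to ωB97M-V/def2-TZVP//B3LYP-D3(BJ)/def2-SVP, in electronic energy in the gas phase, raises the barrier, counted from the minimum at the reactant end of the path, by 10.2 kcal/mol. The computed energy of the fragmentation is a 12.6 kcal/mol reaction energy in electronic energy between the minima at the two ends of the path at ωB97M-V/def2-TZVP//B3LYP-D3(BJ)/def2-SVP in the gas phase. What a paper at this level has to quote for the six-atom saddle point is a 53.1 kcal/mol barrier in electronic energy above the minimum at the reactant end of the path at ωB97M-V/def2-TZVP//B3LYP-D3(BJ)/def2-SVP in the gas phase.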